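Take the drawing and read off which groups sit on the reacting atoms: `C[C:6]#[N+:5][O-:1].C[C:4](c1ncco1)=[O:9]>>C[C:6]1=[N:5][O:1][C@@:4](C)(c2ncco2)[O:9]1`. On the left, C6 carries a methyl group, while C4 carries a methyl group and an oxazole ring, joined through the ring carbon that lies between the ring nitrogen and the ring oxygen. The step drawn here, read from left to right, is a 1,3-dipolar cycloaddition of a nitrile oxide to a carbonyl group. What are the two molecules? The nitrile oxide `C[C:6]#[N+:5][O-:1]` is a chain of C6, N5 and O1, with a triple bond C6-N5, a formal plus charge on N5 and a formal minus charge on O1. The ketone `C[C:4](=[O:9])c1ncco1` has O9 double-bonded to C4. And on the right? The product `C[C:6]1=[N:5][O:1][C@@:4](C)(c2ncco2)[O:9]1` is one neutral molecule, with a five-membered ring made of C6, N5, O1, C4 and O9. Which bonds are new? Two bonds form: C6-O9 and O1-C4. What is gone? O9-C4 drops to a single bond, and C6-N5, triple on the left, is drawn double on the right. The formal charges on N5 and O1 are gone as well. C4 now bears four different groups, namely methyl, the oxazole ring, O1 and O9, and the drawing gives it one configuration.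

The two levels differ in how the energy is computed, not in the structures: the geometries are those of B3LYP-D3(BJ)/def2-SVP; the energies are electronic, in the gas phase; a reaction energy is the difference between the separate, relaxed molecules of the two sides. The reaction energy of this step is -29.8 kcal/mol at B3LYP-D3(BJ)/def2-SVP, -38.2 kcal/mol at ωB97M-V/def2-TZVP, a shift of -8.4 kcal/mol. Within the class, over 73 counted steps, the shift has its median at -7.9 kcal/mol; -9.0 kcal/mol to -6.8 kcal/mol holds eight of ten; among those counted, this step lies inside that span. Given a further step of the class, the reaction energy at ωB97M-V/def2-TZVP is estimated as the one at B3LYP-D3(BJ)/def2-SVP less 7.9 kcal/mol, usually to within 1.1 kcal/mol, that span's farthest reach from its median; the margin tells how well the one level can stand in for the other in this class, not how accurate either is. On this step: -29.8 kcal/mol less 7.9 kcal/mol gives -37.7 kcal/mol, where ωB97M-V/def2-TZVP gives -38.2 kcal/mol; the two values lie 0.5 kcal/mol apart, inside the margin.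

How often such an estimate holds was counted on some computed cases of the class; for further cases it may hold less often.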